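A sceptic trusts nothing but the drawing to begin with: `FC(c1cc(COC[C@@H](c2cccc([c:7]2[CH:1]=[CH2:4])C=C)N2CCNCC2)cc(C(F)(F)F)c1)(F)F.C[CH:5]C>>FC(F)(F)c1cc(cc(c1)C(F)(F)F)COC[C@H](N1CCNCC1)c1[c:7]([CH:1][CH2:4][CH:5](C)C)c(ccc1)C=C`. On the left, C4 is a methylene end with two hydrogens, joined by a double bond to C1. C1 carries one hydrogen and stands on the ring carbon C7. The two ring carbons flanking C7 both bear substituents: one holds a second vinyl group, the other a stereocentre carrying a piperazine ring and an ether chain that ends in a ring with two trifluoromethyl groups. The radical carbon C5 carries two methyl groups. In the product C4-C5 is a new bond, C1-C4 becomes single, and the radical centre stands on C1. As drawn, the step is an attack of a carbon radical on the methylene end of a vinyl arene.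

How high is the barrier to this bond? In which kind of energy is it quoted? From what zero is it counted? To put figures on these questions: gas-phase electronic energy is meant, counted from the isolated molecules, unless noted. The source of both energies and geometries is OrbMol v2 (a neural network potential). The computation shows a barrier of 2.1 kcal/mol, in electronic energy, above the isolated molecules. The path started from a single starting conformer.

Does that figure survive a change in the kind of energy? The treatment of low modes after Grimme places each vibration's entropy between that of a harmonic oscillator and that of a free rotor, closer to the rotor the softer the vibration, while zero-point energy and enthalpy stay harmonic. In free energy (Grimme's treatment of low modes, 298 K, 1 atm), the barrier from the separated molecules lies 14.9 kcal/mol above its value in electronic energy. The step then carries a barrier of 17.0 kcal/mol, in free energy, above the separate molecules.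

What about the zero itself? Two partners offer a second one: the minimum in which they lie together. Counting from the complex of both partners instead of the separate molecules puts 5.5 kcal/mol on the electronic barrier. The saddle point stands at a barrier of 7.6 kcal/mol, in electronic energy, above the partners' complex. Beside it stands a barrier of 9.6 kcal/mol, in free energy, above the complex of the two partners.

And where does the step lead? It has a -27.6 kcal/mol reaction energy, in electronic energy, from the first minimum to the last (the zero here is the complex, not the separate molecules). The potential aims to copy ωB97M-V in def2-TZVPD. The energy of the separated reactants was raised by four tenths of a kcal/mol, a shift fitted to DFT on steps of this kind.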